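`[CH:5]#[N+:1][O-:2].N#CC[N:6]=[CH2:7]>>N#CC[N:6]1[CH:5]=[N:1][O:2][CH2:7]1`

`C[C:5]#[N+:1][O-:2].N#CC[N:6]=[CH2:7]>>C[C:5]1=[N:1][O:2][CH2:7][N:6]1CC#N`

As drawn, from left to right, either reaction is a 1,3-dipolar cycloaddition of a nitrile oxide to an imine.

Both the hydrogen member and the methyl member use the same imine: C7 is a methylene end double-bonded to N6, and N6 carries a cyanomethyl group. The other partner is a nitrile oxide, with C5 triple-bonded to N1, and N1 positive and singly bonded to a negative O2. In both members, C5-N6 forms and O2-C7 forms. C5-N1 drops to a double bond, N6-C7 drops to a single bond, and no bond breaks as drawn. The one change is the group on C5: a hydrogen atom in the hydrogen member, a methyl group in the methyl member. It sits directly on C5, an atom that takes on a new bond. Each product is a five-membered ring of C5, N1, O2, C7 and N6, with a double bond at C5-N1, the cyanomethyl group on N6, and the hydrogen atom or methyl group on C5.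

Both members' barriers are counted from the separated molecules; all barriers here are electronic energies from one level, B3LYP-D3(BJ)/def2-SVP; each structure is the one optimised in the gas phase, with the solvent model added by a single-point calculation; two barriers that lie 1.0 kcal/mol or less apart count as too close to call. In the gas phase, the hydrogen member has a barrier of 8.4 kcal/mol and the methyl member one of 5.8 kcal/mol; the methyl member's is the lower by 2.6 kcal/mol. In a conductor-like polarizable continuum model of toluene the calculation gives 9.8 kcal/mol for the hydrogen member and 7.9 kcal/mol for the methyl member, a gap of 1.9 kcal/mol with the methyl member as the lower. The change from the gas phase to the conductor-like model of toluene moves the hydrogen member's barrier by +1.4 kcal/mol and the methyl member's by +2.1 kcal/mol; with its sign, as the methyl member's barrier less the hydrogen member's, the gap reads -2.6 kcal/mol and then -1.9 kcal/mol: a move of 0.7 kcal/mol. For the 69 pairs counted in this class, which 60 reactions make up, a barrier's move has a median size of 1.3 kcal/mol, a gap's move one of 0.2 kcal/mol, and eight of ten gaps move by no more than 0.9 kcal/mol; of the 58 pairs whose gap is called in the gas phase, the order in the conductor-like model of toluene is the same in 54, the reverse in none and too close to call in 4; this pair is among those counted. If a further pair of this class is in question, the estimate of the gap in the conductor-like model of toluene is the gap in the gas phase, to within 0.9 kcal/mol in eight cases of ten; against a gap's 0.2 kcal/mol, a barrier's own median move is 1.3 kcal/mol: twice as much or more; none of these numbers says how accurate the continuum model is. Here the gap moves by 0.7 kcal/mol, which is within the allowance of 0.9 kcal/mol; the order of the two holds, with the methyl member the lower in the gas phase as in the conductor-like model of toluene.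

How often such an estimate holds was counted on some computed cases of the class; for further cases it may hold less often.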